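The question: how high is the barrier of the step drawn below, and how far does that number differ from one level of theory to another?

In `C#[C:5][CH:6](C)[OH:9]`, C6 carries a methyl group, a hydrogen, the hydroxyl oxygen O9 and the alkyne carbon C5, and O9 carries H9. In `C=C[CH:8]=[CH2:1]`, the methylene end C1 is double-bonded to C8, and C8 carries a vinyl group. The step as drawn is `C=C[CH:8]=[CH2:1].C#[C:5][CH:6](C)[OH:9]>>C[CH:6]=[O:9].C#[C:5][CH:8](C=C)[CH3:1]`. Reading the two sides against each other, H9 moves from O9 to C1, and the alkyne group, attached through C5, moves from C6 to C8. Thus O9-H9 and C6-C5 break, and H9-C1 and C5-C8 form. C6-O9 rises to a double bond in `CC=O`, and C8-C1 drops to a single bond in `C#CC(C)C=C`.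

In the calculation, the saddle point and the minima on both sides were optimised at B3LYP-D3(BJ)/def2-SVP in the gas phase. At that saddle point, H9, C1, C8, C5, C6 and O9 form a ring of six atoms. M06-2X/def2-TZVP and ωB97M-V/def2-TZVP are single points on those same structures. What barrier and what reaction energy belong to the level of the geometry? What do the two single-point levels give for the same step, and by how much do their barriers differ from the number of the geometry's own level?

Barriers are counted from the separated molecules; unless something else is named they are given in electronic energy, in the gas phase, at B3LYP-D3(BJ)/def2-SVP. For the saddle point, the calculation finds a 50.4 kcal/mol barrier in electronic energy above the separated molecules at B3LYP-D3(BJ)/def2-SVP in the gas phase. The step as a whole comes out with a reaction energy of -11.1 kcal/mol in electronic energy between the separate, relaxed molecules of the two sides at B3LYP-D3(BJ)/def2-SVP in the gas phase.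

Now the same saddle point at a second level. What does M06-2X/def2-TZVP give on those structures? Its single points yield a 62.2 kcal/mol barrier in electronic energy above the separated molecules at M06-2X/def2-TZVP//B3LYP-D3(BJ)/def2-SVP in the gas phase. The minima of the two sides come out with a reaction energy of -8.8 kcal/mol in electronic energy between the separate, relaxed molecules of the two sides at M06-2X/def2-TZVP//B3LYP-D3(BJ)/def2-SVP in the gas phase. How far does the barrier stand from the number of the geometry's own level? In electronic energy in the gas phase, the change from B3LYP-D3(BJ)/def2-SVP to M06-2X/def2-TZVP//B3LYP-D3(BJ)/def2-SVP raises the barrier, counted from the separated molecules, by 11.8 kcal/mol.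

One level remains. What does ωB97M-V/def2-TZVP give for the same structures? The calculation returns a 62.6 kcal/mol barrier in electronic energy above the separated molecules at ωB97M-V/def2-TZVP//B3LYP-D3(BJ)/def2-SVP in the gas phase. On the minima of the two sides, the result is a reaction energy of -10.8 kcal/mol in electronic energy between the separate, relaxed molecules of the two sides at ωB97M-V/def2-TZVP//B3LYP-D3(BJ)/def2-SVP in the gas phase. And the shift against the geometry's own level? In electronic energy in the gas phase, the change from B3LYP-D3(BJ)/def2-SVP to ωB97M-V/def2-TZVP//B3LYP-D3(BJ)/def2-SVP raises the barrier, counted from the separated molecules, by 12.2 kcal/mol.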